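`[F:9][C:5][F:4].CC(C)(c1cc(F)cc(F)c1)[C:2]#[CH:1]>>CC(C)(c1cc(F)cc(F)c1)[C:2]1=[CH:1][C:5]1([F:9])[F:4]`

`[F:9][C:5][F:4].COc1ccccc1C(C)(C)[C:2]#[CH:1]>>COc1ccccc1C(C)(C)[C:2]1=[CH:1][C:5]1([F:9])[F:4]`

Read from left to right, both reactions drawn here are of one class: each is an addition of a singlet carbene to an alkyne (a cyclopropene forms).

The single change between the two structures is the aryl ring on the alkyne: the 3,5-difluorophenyl member carries a phenyl ring with fluorine atoms on both ring carbons meta to the point of attachment, and the 2-methoxyphenyl member a phenyl ring with a methoxy group on a ring carbon ortho to it. Everything else in the two drawings is shared. The carbene is one carbon, C5, bearing two fluorine atoms, F9 and F4. The alkyne has a terminal carbon, C1, which bears a hydrogen and is triple-bonded to C2. C2 is bonded to a quaternary carbon that holds two methyl groups and the aryl ring. Two bonds form in each member, C5-C1 and C5-C2, and none breaks as drawn. C1-C2 is a triple bond in the alkyne and a double bond in the product. The aryl ring sits on neither C1, C2 nor C5: it stands on the quaternary carbon next to C2, and that carbon lies between the ring and C2, an atom that gains a bond. The ring's fluorine atoms or methoxy group lie further off again. Each product is a cyclopropene, a three-membered ring with a double bond. C1, C2 and C5 are its ring atoms: C5 holds both fluorine atoms, C1 its hydrogen, and C2 the quaternary carbon with its aryl ring.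

A gap is called only where it is larger than 1.0 kcal/mol; for either member a barrier is the height above the separated molecules; both media use one set of geometries, optimised in the gas phase; the barriers are given in electronic energy, all of them at B3LYP-D3(BJ)/def2-SVP.

The 3,5-difluorophenyl member comes to a barrier of 5.8 kcal/mol in the gas phase, the 2-methoxyphenyl member to one of 4.0 kcal/mol; the 2-methoxyphenyl member's is the lower by 1.8 kcal/mol.

In a conductor-like polarizable continuum model of toluene, the 3,5-difluorophenyl member has a barrier of 6.5 kcal/mol and the 2-methoxyphenyl member one of 4.4 kcal/mol: the two lie 2.1 kcal/mol apart, and the 2-methoxyphenyl member has the lower barrier.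

Going from the gas phase to the conductor-like model of toluene, the barrier of the 3,5-difluorophenyl member moves by +0.7 kcal/mol, that of the 2-methoxyphenyl member by +0.4 kcal/mol; with its sign, as the 2-methoxyphenyl member's barrier less the 3,5-difluorophenyl member's, the gap reads -1.8 kcal/mol and then -2.1 kcal/mol: a move of 0.3 kcal/mol.

Among 79 counted pairs that 36 reactions of the class form, barriers move by 0.7 kcal/mol in the median, gaps by 0.1 kcal/mol, each taken without its sign; in eight of ten pairs the gap moves by 0.2 kcal/mol at most; where the gap is called in the gas phase, in 33 pairs, the order holds in the conductor-like model of toluene in 32, turns in none and is too close to call in 1; the count takes in this pair too.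

For a further pair of this class, the gap in the conductor-like model of toluene is estimated as the gap in the gas phase, plus or minus 0.2 kcal/mol in eight cases of ten; against a gap's 0.1 kcal/mol, a barrier's own median move is 0.7 kcal/mol: twice as much or more; none of these numbers says how accurate the continuum model is.

This pair's own move of the gap, 0.3 kcal/mol, lies beyond the 0.2 kcal/mol that covers eight cases of ten; the order of the two holds, with the 2-methoxyphenyl member the lower in the gas phase as in the conductor-like model of toluene.

How often such an estimate holds was counted on some computed cases of the class; for further cases it may hold less often.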